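What happens to the bonds in `C[CH:8]=[N+:5]=[N-:4].COC(=O)C1=CC(=O)[CH:2]=[CH:3]C1=O>>COC(=O)C1=CC(=O)[C@@H:2]2[C@@H:8](C)[N:5]=[N:4][C@@H:3]2C1=O`, and how high is the barrier of this step?

The ring of reacting atoms at the transition state has five members, taken in turn around it: C8, N5, N4, C3 and C2. Three of them come from `CC=[N+]=[N-]` and two from `COC(=O)C1=CC(=O)C=CC1=O`, so let us read each molecule in turn.

In `C[CH:8]=[N+:5]=[N-:4]`, C8 carries a methyl group and one hydrogen and is doubly bonded to N5, and N5 is doubly bonded to the end atom N4. N5 bears the formal positive charge and N4 the formal negative charge. This chain of three atoms has two ends, C8 and N4, and those are the atoms that take up new bonds.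

`COC(=O)C1=CC(=O)[CH:2]=[CH:3]C1=O` is a six-membered ring with two ketone carbonyl groups at opposite ring positions and two ring double bonds. One double bond has the methyl ester group on one of its carbons. The other is C2-C3, with one hydrogen on each carbon. C3 is bonded to the carbonyl carbon that is joined to the ester-bearing ring carbon, and C2 is bonded to the other carbonyl carbon.

Now read across the arrow. Two bonds form in this step: C8-C2 and N4-C3. C8-N5 drops to a single bond, and C2-C3 drops to a single bond. No bond breaks as drawn.

That gives `COC(=O)C1=CC(=O)[C@H:2]2[C@H:3]([N:4]=[N:5][C@@H:8]2C)C1=O`, where a five-membered ring of C2, C8, N5, N4 and C3 shares the C2-C3 bond with the six-membered ring. C2, C3 and C8 are saturated carbons, each with one hydrogen, and the formal charges are gone. The ester group, both ketone carbonyl groups and the other ring double bond stand as they stood.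

So how high is the pass between these structures?

Energies are electronic, at B3LYP-D3(BJ)/def2-SVP; the barrier is counted from the complex of the two partners; each number in a solvent rests on single points at the gas-phase geometries and is set against the gas phase; 0.5 kcal/mol or less counts as about the same. The calculation gives this step a barrier of 12.0 kcal/mol in the gas phase. Acetonitrile lowers the barrier by 1.7 kcal/mol in the conductor-like model and lowers it by 1.8 kcal/mol in SMD. Toluene lowers the barrier by 0.9 kcal/mol in the conductor-like model and lowers it by 0.7 kcal/mol in SMD. In the conductor-like model the barrier comes out 0.8 kcal/mol lower in acetonitrile than in toluene. The charges are IAO charges. The labelled atoms are C8, N5 and N4 of the diazo unit and C2 and C3 of the ring double bond, where C8-C2 and N4-C3 form, C8-N5 and C2-C3 drop to single bonds, and N5-N4 is drawn double on both sides of the arrow. Signs aside, the labelled atoms bear 0.19 e less charge at the transition state than at the reactant end of the path. Of every 100 steps computed alike whose labelled atoms bear over 0.10 e less charge, signs aside, at the transition state, acetonitrile in the conductor-like model lowers the barrier in 31, leaves it about the same in 36 and raises it in 33: this step is one of the 31 with the lower barrier; in SMD acetonitrile lowers this step's barrier.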